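Student: Which bonds change when methanol meets this ketone, and what sits at the reacting atoms?

Tutor: Start from the groups on the reacting atoms in `[CH3:4][OH:6].COC[C:3](C)=[O:5]>>[CH2:4]=[O:6].COC[C@H:3](C)[OH:5]`. As drawn, from left to right, this step is an uncatalysed transfer of two hydrogens from an alcohol to a carbonyl group. In methanol, C4 carries three hydrogens, among them H4, and the hydroxyl oxygen O6, which carries H6. In methoxyacetone, the carbonyl carbon C3 carries O5, a methyl group and a methoxymethyl group. H4 passes from C4 to C3: H4-C4 breaks and H4-C3 forms. H6 passes from O6 to O5: O6-H6 breaks and H6-O5 forms. C4-O6 rises to a double bond, and methanol becomes formaldehyde. C3-O5 drops to a single bond, and the ketone becomes an alcohol. C3 ends with four different substituents, and the product is drawn with one defined configuration there. No structure was relaxed in a solvent model: each such model acts on the gas-phase geometries as they are; the barriers told here are electronic energies, all at B3LYP-D3(BJ)/def2-SVP; each barrier stands above the separated molecules. The barrier of this step is 22.2 kcal/mol in the gas phase, 24.7 kcal/mol in a conductor-like polarizable continuum model of acetonitrile: the change of medium shifts the barrier by +2.5 kcal/mol. Across the 249 steps counted in this class, the shift of the barrier has +2.4 kcal/mol as its median and +1.7 kcal/mol to +3.0 kcal/mol as the span of eight in ten; this step, itself counted, lies within that span. Where a further step of this class comes in, the estimate of the barrier in the conductor-like model of acetonitrile is the value in the gas phase plus 2.4 kcal/mol; the margin that goes with the estimate is 0.7 kcal/mol, the span's greatest distance from the median; that margin is on the change of medium alone. With this step's own numbers the rule reads 22.2 kcal/mol plus 2.4 kcal/mol, or 24.6 kcal/mol; the barrier computed in the conductor-like model of acetonitrile is 24.7 kcal/mol; the two lie 0.1 kcal/mol apart, inside the margin; without the 2.4 kcal/mol of the rule the gap is 2.5 kcal/mol. With the geometries unchanged, a better level, ωB97M-V/def2-TZVP, gives this step a gas-phase barrier of 31.4 kcal/mol.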